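In `COC(=O)[C@@:9]12C[C@H]([Se]C)[C@@H:5]([CH:4]=[N:6]1)[N:8]=[N:2]2>>COC(=O)[C:9]1=[N:6][CH:4]=[CH:5][C@@H]([Se]C)C1.[N:8]#[N:2]`, the ester group sits on C9, and the methylseleno group sits on the ring carbon next to C5. C9 and C5 are the two bridgeheads. Three bridges tie them together: the azo bridge N2 and N8, the imine bridge C4 and N6, and a saturated two-carbon bridge. The bonds C9-N2 and N8-C5 break, and N2 and N8 leave as dinitrogen. In the ring left behind, C9-N6 rises to a double bond, C5-C4 rises to a double bond and C4-N6 drops to a single bond.

The step drawn here, read from left to right, is a retro-Diels-Alder loss of dinitrogen from the bicyclic adduct of an azine and an alkene.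

The forecaster reasoned that the electrons would flow smoothly into the nitrogen-nitrogen triple bond. It expected the ester on C9 to stabilise the developing double bond by conjugation. The forecaster argued that the new azadiene would lower the transition state and deepen the product well. It concluded that the barrier would sit below that of a loss giving an unconjugated alkene. The forecaster thought that making so stable a triple bond would carry the step strongly downhill.

Energies are given in electronic energy at ωB97M-V/def2-TZVP//B3LYP-D3(BJ)/def2-SVP in the gas phase, unless something else is named, and a barrier is counted from the reactant at its lowest located minimum. The calculation gives a barrier of 10.2 kcal/mol in electronic energy above the reactant at its lowest located minimum at ωB97M-V/def2-TZVP//B3LYP-D3(BJ)/def2-SVP in the gas phase. The blind forecast of 23.0 kcal/mol for the barrier in electronic energy above the reactant at its lowest located minimum at ωB97M-V/def2-TZVP//B3LYP-D3(BJ)/def2-SVP in the gas phase came out 12.8 kcal/mol too high.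

The same saddle point, counted from the minimum at the reactant end of the path, carries a barrier of 9.3 kcal/mol in electronic energy above the minimum at the reactant end of the path at ωB97M-V/def2-TZVP//B3LYP-D3(BJ)/def2-SVP in the gas phase.

Now the choice of functional and basis set, on unchanged structures. Keeping the structures of the saddle point and of the minima on both sides as B3LYP-D3(BJ)/def2-SVP gave them, the barrier in electronic energy above the reactant at its lowest located minimum in the gas phase is 6.7 kcal/mol at B3LYP-D3(BJ)/def2-SVP, 8.8 kcal/mol at PBE0-D3(BJ)/def2-TZVP, 11.7 kcal/mol at ωB97X-D/def2-SVP, 10.4 kcal/mol at ωB97X-D/def2-TZVP and 10.2 kcal/mol at ωB97M-V/def2-TZVP. The gaps to the geometry's own level come next. Set against B3LYP-D3(BJ)/def2-SVP, PBE0-D3(BJ)/def2-TZVP//B3LYP-D3(BJ)/def2-SVP raises the barrier, counted from the reactant at its lowest located minimum, by 2.1 kcal/mol, both in electronic energy in the gas phase. Likewise, set against B3LYP-D3(BJ)/def2-SVP, ωB97X-D/def2-SVP//B3LYP-D3(BJ)/def2-SVP raises the barrier, counted from the reactant at its lowest located minimum, by 5.0 kcal/mol, both in electronic energy in the gas phase. In the same way, set against B3LYP-D3(BJ)/def2-SVP, ωB97X-D/def2-TZVP//B3LYP-D3(BJ)/def2-SVP raises the barrier, counted from the reactant at its lowest located minimum, by 3.7 kcal/mol, both in electronic energy in the gas phase.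

The step ends with a -41.3 kcal/mol reaction energy in electronic energy between the minima at the two ends of the path at ωB97M-V/def2-TZVP//B3LYP-D3(BJ)/def2-SVP in the gas phase. The geometry's own level gives a -41.7 kcal/mol reaction energy in electronic energy between the minima at the two ends of the path at B3LYP-D3(BJ)/def2-SVP in the gas phase. Pulling the molecules apart gives a -38.9 kcal/mol reaction energy in electronic energy between the separate, relaxed molecules of the two sides at ωB97M-V/def2-TZVP//B3LYP-D3(BJ)/def2-SVP in the gas phase. The blind forecast of -42.0 kcal/mol for the reaction energy in electronic energy between the separate, relaxed molecules of the two sides at ωB97M-V/def2-TZVP//B3LYP-D3(BJ)/def2-SVP in the gas phase came out 3.1 kcal/mol too low.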